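Two things have to happen to the skeleton of `CO[C:9]([O:5][C@@H:3](c1ccoc1)[CH:4]=[CH2:2])=[CH2:7]`: C7-C2 forms and O5-C3 breaks. That is what the drawn structures demand on the way to `CO[C:9](=[O:5])[CH2:7][CH2:2]/[CH:4]=[CH:3]/c1ccoc1`, and a sceptic begins by checking what else has to change with them. C9-O5 rises to a double bond, and C3-C4 rises to a double bond. C7-C9 drops to a single bond, and C4-C2 drops to a single bond. The atoms involved are C7, C9, O5, C3, C4 and C2, each joined to the next in the reactant, with C2 and C7 as the open ends. The methoxy group stays on C9 and the furyl group stays on C3 throughout.

What does the arrangement look like where the energy peaks? In the optimised saddle point the reacting atoms form a ring of six atoms, in a chair shape. The saddle point and the minima on both sides were located at B3LYP-D3(BJ)/def2-SVP in the gas phase; each of the other levels only evaluates the energy on those structures.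

Before any barrier can be quoted, what has to be known about it? Which kind of energy, at which level, in which medium, and counted from where? Here the convention is fixed: what follows is electronic energy at B3LYP-D3(BJ)/def2-SVP in the gas phase wherever nothing else is named, with each barrier counted from the reactant at its lowest located minimum.

How much does the number depend on the level that is named with it? Which way does each change of level take it, and by how much? Take the levels one by one, beginning with the geometry's own method in another basis set. According to the single points, going from B3LYP-D3(BJ)/def2-SVP to B3LYP-D3(BJ)/def2-TZVP//B3LYP-D3(BJ)/def2-SVP, in electronic energy in the gas phase, lowers the barrier, counted from the reactant at its lowest located minimum, by 1.6 kcal/mol. Next comes a different method with a basis set of its own: going from B3LYP-D3(BJ)/def2-SVP to M06-2X/6-31G(d)//B3LYP-D3(BJ)/def2-SVP, in electronic energy in the gas phase, raises the barrier, counted from the reactant at its lowest located minimum, by 6.5 kcal/mol. For the remaining level the same question is put, and going from B3LYP-D3(BJ)/def2-SVP to ωB97M-V/def2-TZVP//B3LYP-D3(BJ)/def2-SVP, in electronic energy in the gas phase, raises the barrier, counted from the reactant at its lowest located minimum, by 6.0 kcal/mol.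

With the shifts known, what are the heights themselves? In the same order of levels, the barrier in electronic energy above the reactant at its lowest located minimum in the gas phase, always with the saddle point and the minima on both sides as optimised at B3LYP-D3(BJ)/def2-SVP, comes to 16.1 kcal/mol at B3LYP-D3(BJ)/def2-SVP, 14.5 kcal/mol at B3LYP-D3(BJ)/def2-TZVP, 22.6 kcal/mol at M06-2X/6-31G(d) and 22.1 kcal/mol at ωB97M-V/def2-TZVP.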